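`C[N+:1](=[CH2:8])[CH2-:7].COC(=O)C[C:5]#[CH:3]`

What does an ethyl group on C8 do to the barrier when this ylide closes a ring with the alkyne?

Let us start with the structures as drawn. The hydrogen member is `C[N+:1](=[CH2:8])[CH2-:7].COC(=O)C[C:5]#[CH:3]>>COC(=O)C[C:5]1=[CH:3][CH2:8][N:1](C)[CH2:7]1`, and the ethyl member is `CC/[CH:8]=[N+:1](\C)[CH2-:7].COC(=O)C[C:5]#[CH:3]>>CC[C@@H:8]1[N:1](C)[CH2:7][C:5](CC(=O)OC)=[CH:3]1`. In both, N1 stands between the two carbon ends of the ylide, C7 and C8, and N1 carries a methyl group. C7 has two hydrogens. On the alkyne, C3 has one hydrogen, and C5 carries a methylene that leads to the ester group. The two new bonds are C8-C3 and C7-C5, and they close a ring of five atoms with N1 in it. The one change sits on C8: a second hydrogen in the one member, an ethyl group in the other. So the group stands directly on an atom that gains a bond, and every other atom is drawn alike.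

From the structures one would expect the ethyl group to donate electron density to the ylide, but that gain should be small with the ester group one methylene off the triple bond. The forecaster reasoned that the ethyl group would steady the free ylide, and that this help would have to be given up as C8 pyramidalizes. The ethyl group should also get in the way of the approaching alkyne hydrogen. The forecaster concluded that these costs would outweigh the gain, and it guessed a size for the gap, with the hydrogen member expected to have the lower barrier.

Here the level is ωB97M-V/def2-TZVP//B3LYP-D3(BJ)/def2-SVP in the gas phase, energies are told in electronic energy and a barrier is measured from the separated molecules, save where something else is named. The blind forecast that the hydrogen member would have the lower barrier does not hold: the barrier in electronic energy above the separated molecules at ωB97M-V/def2-TZVP//B3LYP-D3(BJ)/def2-SVP in the gas phase for the ethyl member, -4.4 kcal/mol, is lower than that for the hydrogen member, -2.4 kcal/mol. The blind forecast of 1.5 kcal/mol for the gap by which the hydrogen member would lie below the other, both barriers taken in electronic energy above the separated molecules at ωB97M-V/def2-TZVP//B3LYP-D3(BJ)/def2-SVP in the gas phase, came out 3.5 kcal/mol too large. Across the pair, the barrier in electronic energy above the separated molecules at ωB97M-V/def2-TZVP//B3LYP-D3(BJ)/def2-SVP in the gas phase of the ethyl member lies 2.0 kcal/mol below that of the hydrogen member. For comparison, the barrier in electronic energy above the separated molecules at B3LYP-D3(BJ)/def2-SVP in the gas phase for the hydrogen member, -5.6 kcal/mol, is higher than that for the ethyl member, -7.1 kcal/mol. At the end of the step, the reaction energy in electronic energy between the separate, relaxed molecules of the two sides at ωB97M-V/def2-TZVP//B3LYP-D3(BJ)/def2-SVP in the gas phase for the hydrogen member, -89.0 kcal/mol, is higher than that for the ethyl member, -94.5 kcal/mol.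

Now to the transition states. The bond to ask about next is C8-C3, the new bond at the carbon that carries the change. By bond order is meant the Wiberg bond order in the IAO basis, at B3LYP-D3(BJ)/def2-SVP. The two members are about the same in the C8-C3 distance, the share of its change in bond order that C8-C3 has made and the share of its change in bond order that C7-C5 has made, all at the transition state. The other new bond, C7-C5, stands at the opposite end of the ylide. C7-C5 at the transition state of the ethyl member, 2.59 Å, is longer than that bond at the transition state of the hydrogen member, 2.53 Å. Within each member, the two new bonds can be set beside each other: C8-C3 at the transition state of the hydrogen member, 2.51 Å, and C7-C5, 2.53 Å, are about the same, while C8-C3 at the transition state of the ethyl member, 2.51 Å, is shorter than C7-C5, 2.59 Å. Turning to the progress of each bond, at the transition state of the hydrogen member, C8-C3 and C7-C5 are about equally far along, and C8-C3 and C7-C5 are about equally far along at the transition state of the ethyl member. As for the place on the path, the transition state is early in both members.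

Does the C7-C5 distance at the transition state go along with the barrier here?

In this pair the lower barrier in electronic energy above the separated molecules at ωB97M-V/def2-TZVP//B3LYP-D3(BJ)/def2-SVP in the gas phase goes with the longer C7-C5 distance at the transition state.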